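`CC(=O)c1ccc[c:9]([N:6]=[N+:8]=[N-:1])[n:2]1`

Consider a pyridine ring with two substituents, one on each side of the ring nitrogen N2. C9, a carbon bonded to N2, carries an azido group through N6, and the carbon on the other side of N2 carries an acetyl group. The reaction as drawn is `CC(=O)c1ccc[c:9]([N:6]=[N+:8]=[N-:1])[n:2]1>>CC(=O)c1ccc[c:9]2[n:6][n:8][n:1][n:2]12`. The azido chain runs from C9 through N6 and N8 to N1; N8 bears the formal positive charge and N1 the formal negative charge. N1 ends the chain and is bonded to N8 alone. N2 has two ring neighbours and carries no substituent. In the reactant N1 and N2 are four bonds apart, joined through N8, N6 and C9. The product has a bond between exactly these two atoms. The chain has thus closed back onto the pyridine ring: C9, N6, N8, N1 and N2 now make up a new ring. This ring has five members, four nitrogens and one carbon, and it shares C9 and N2 with the six-membered ring. N2 now stands in both rings, and the formal charges of the chain are gone from the drawing. Every atom of `CC(=O)c1ccc[c:9]([N:6]=[N+:8]=[N-:1])[n:2]1` reappears in `CC(=O)c1ccc[c:9]2[n:6][n:8][n:1][n:2]12`, so the two are isomers and the step is a ring closure. One new bond, N2-N1, forms, and the drawings show no bond broken. The two other changes concern bonds already present: C9-N6 and N8-N1 link the same atoms on both sides of the arrow.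

Each number in a solvent rests on single points at the gas-phase geometries, in electronic energy at B3LYP-D3(BJ)/def2-SVP, and is set against the gas phase; the barrier is counted from the minimum at the reactant end of the path; up to 0.5 kcal/mol counts as about the same. In the calculation the ring closure has a barrier of 21.3 kcal/mol in the gas phase. In the conductor-like model acetonitrile lowers the barrier by 1.1 kcal/mol and toluene lowers it by 0.6 kcal/mol. In SMD acetonitrile lowers the barrier by 2.1 kcal/mol and toluene lowers it by 1.3 kcal/mol. The two continuum models part most for acetonitrile: SMD gives a barrier 1.0 kcal/mol lower than the conductor-like model. The acetyl group stands outside the new ring in the drawn product. The charges are IAO charges. The labelled atoms are C9, the ring carbon that carries the chain, the chain atoms N6, N8 and N1, and the ring nitrogen N2; at them N2-N1 forms, C9-N6 gains double-bond character and N8-N1 falls in bond order. The labelled atoms bear 0.36 e less charge, whatever its sign, at the transition state than at the reactant end of the path. Take 100 steps computed alike whose labelled atoms bear over 0.10 e less charge, signs aside, at the transition state: acetonitrile in the conductor-like model lowers the barrier in 31 of them, leaves it about the same in 37 and raises it in 32; this step is among the 31 with the lower barrier; in SMD acetonitrile lowers this step's barrier.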